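The forecaster had the structures in front of it and the bonds that change. It had no energy, no distance and no charge from any calculation. I start from the same place, with the drawing. Here is the step: `c1ccc([C:5]#[N+:2][CH2-:6])cc1.c1cc([C:9]#[CH:1])co1>>c1ccc([C:5]2=[N:2][CH2:6][C:9](c3ccoc3)=[CH:1]2)cc1`.

The step drawn here, read from left to right, is a 1,3-dipolar cycloaddition of a nitrile ylide to an alkyne.

Partner A is `[CH2-:6][N+:2]#[C:5]c1ccccc1`, which bears N2, C5 and C6, and partner B is `[CH:1]#[C:9]c1ccoc1`, which bears C1 and C9.

I read the drawing atom by atom. In partner A, C5 carries the phenyl ring and is triply bonded to N2. N2 bears the formal positive charge. C6 is a methylene end with the formal negative charge. In partner B, C1 is the terminal alkyne carbon and holds a hydrogen. C9 is the other alkyne carbon, and it carries the furan ring. Two bonds form. C5-C1 is a new bond between the phenyl-bearing carbon and the terminal carbon. C6-C9 closes the ring on the other side. C1-C9 is drawn triple in partner B and double in the product, and C5-N2 likewise goes from triple to double. The product holds a five-membered ring.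

What would someone make of this with no computer at hand? I follow the forecaster. The forecaster judged that the nitrile ylide would be a very reactive, high-lying dipole. It expected a fast reaction, and it guessed a figure for the barrier. The forecaster reasoned that C5 would be the electrophilic end (probably a mistake, as in such a nitrile ylide that carbon is usually the nucleophilic end) and would reach for C1. On the forecaster's premise, positive character on C9 should then spread into the furan ring. The forecaster expected C6 to close onto C9 with a delay. It expected C5-C1 to be the shorter of the two distances at the saddle point. Neither distance should be very short. The forecaster concluded that so reactive a dipole should reach its saddle point early on the path. It guessed a figure for each distance.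

Now the calculation. I look at the saddle point itself. The path runs in one stage, and the structure carries a single imaginary frequency of 306i cm-1. Along the path C5-C1 and C6-C9 change together.

Now I take the distances one at a time, beginning at the terminal carbon. The optimised structure has C5-C1 measuring 2.35 Å at the transition state. The forecast of 2.25 Å for C5-C1 was 0.10 Å too short, which counts as a hit.

Next I turn to the furan-bearing carbon. At the saddle point I find C6-C9 measuring 2.62 Å. The forecast of 2.60 Å for C6-C9 was 0.02 Å too short, which counts as a hit.

For scale I look at the finished ring, which has C5-C1 measuring 1.47 Å at the product end of the path and C6-C9 measuring 1.51 Å.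

Lengths are one measure and bond orders are another. By bond order is meant the Wiberg bond order in the IAO basis, by charge the IAO charge, at B3LYP-D3(BJ)/def2-SVP. How far have the new bonds come? The saddle point has a C5-C1 bond order of 0.24 at the transition state and a C6-C9 bond order of 0.17. The older bonds count too, and there I read a C1-C9 bond order of 2.59 and a C6-N2 bond order of 1.49. Now I put the new bonds on a scale from reactants to product. C5-C1 has covered 20% of the way to its product bond order, and C6-C9 has covered 17% of the way to its product bond order. The two forming bonds have made 18% of their change in bond order on average. The structure has a synchronicity of 0.90 at the transition state. The blind forecast that the transition state would be early holds: this is an early transition state.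

That leaves the energy. Barriers are counted from the separated molecules; unless something else is named they are given in electronic energy, in the gas phase, at ωB97M-V/def2-TZVP//B3LYP-D3(BJ)/def2-SVP. For the step as a whole, the calculation has a -97.7 kcal/mol reaction energy in electronic energy between the separate, relaxed molecules of the two sides at ωB97M-V/def2-TZVP//B3LYP-D3(BJ)/def2-SVP in the gas phase. How high is the climb to the saddle point? Keeping the structures of the saddle point and of the minima on both sides as B3LYP-D3(BJ)/def2-SVP gave them, the barrier in electronic energy above the separated molecules in the gas phase is 5.9 kcal/mol at B3LYP-D3(BJ)/def2-SVP, 7.5 kcal/mol at B3LYP-D3(BJ)/def2-TZVP, 6.1 kcal/mol at PBE0-D3(BJ)/def2-TZVP, 9.4 kcal/mol at ωB97X-D/6-311+G(d,p) and 9.2 kcal/mol at ωB97M-V/def2-TZVP. The blind forecast of 8.0 kcal/mol for the barrier in electronic energy above the separated molecules at ωB97M-V/def2-TZVP//B3LYP-D3(BJ)/def2-SVP in the gas phase was 1.2 kcal/mol too low, which counts as a hit.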